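Start with the drawn reaction: `FC(F)(F)/[CH:8]=[CH:1]/[CH:4]=[CH2:5].CC(=O)OC[CH:3]=[O:7]>>CC(=O)OC[C@@H:3]1[C@@H:8](C(F)(F)F)[CH:1]=[CH:4][CH2:5][O:7]1`. In the chain, the trifluoromethyl group sits on C8, C1 and C4 carry only hydrogen, and C5 is a methylene end. In the other partner, C3 is the carbonyl carbon and bears the acetoxymethyl group, and O7 is its carbonyl oxygen.

Which atoms join, and what happens to the bonds between them? C8-C3 forms and C5-O7 forms, so two new bonds close a ring of six atoms: O7, C3, C8, C1, C4 and C5. In the drawn product, C1-C4 rises to a double bond, C8-C1 drops to a single bond, C4-C5 drops to a single bond, and C3-O7 drops to a single bond. The transition state has the exo shape, with acetoxymethyl as the reference group, and its reacting atoms form a ring of six atoms. The step drawn here, read from left to right, is a hetero-Diels-Alder reaction of a diene with a heterodienophile.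

How high is the barrier of this saddle point? One saddle point can carry several correct numbers, so the convention has to come first. The setting, unless another is named: electronic energy, ωB97M-V/def2-TZVP//B3LYP-D3(BJ)/def2-SVP, the gas phase, with a barrier measured from the separated molecules. The saddle point carries a barrier that comes to 24.9 kcal/mol above the separated molecules, in electronic energy at ωB97M-V/def2-TZVP//B3LYP-D3(BJ)/def2-SVP in the gas phase.

Does that figure stay put if the structures stay and only the energy method changes? Keeping the structures of the saddle point and of the minima on both sides as B3LYP-D3(BJ)/def2-SVP gave them, the barrier in electronic energy above the separated molecules in the gas phase is 16.8 kcal/mol at B3LYP-D3(BJ)/def2-SVP, 22.9 kcal/mol at M06-2X/6-311+G(d,p), 24.8 kcal/mol at M06-2X/def2-TZVP, 27.0 kcal/mol at ωB97X-D/def2-TZVP and 24.9 kcal/mol at ωB97M-V/def2-TZVP.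

How far does each of the other levels stand from the one that supplied the geometries? Three comparisons settle this question. Taking the levels in turn, from B3LYP-D3(BJ)/def2-SVP to M06-2X/6-311+G(d,p)//B3LYP-D3(BJ)/def2-SVP the barrier, counted from the separated molecules, rises by 6.1 kcal/mol; both barriers are in electronic energy in the gas phase. Then from B3LYP-D3(BJ)/def2-SVP to M06-2X/def2-TZVP//B3LYP-D3(BJ)/def2-SVP the barrier, counted from the separated molecules, rises by 8.0 kcal/mol; both barriers are in electronic energy in the gas phase. And then from B3LYP-D3(BJ)/def2-SVP to ωB97X-D/def2-TZVP//B3LYP-D3(BJ)/def2-SVP the barrier, counted from the separated molecules, rises by 10.2 kcal/mol; both barriers are in electronic energy in the gas phase.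

Where does the step lead? The end of the path is the ring compound `CC(=O)OC[C@H:3]1[O:7][CH2:5][CH:4]=[CH:1][C@@H:8]1C(F)(F)F`, in which C3 carries the acetoxymethyl group, C8 carries the trifluoromethyl group, and O7 links C3 to C5. The step has a -14.5 kcal/mol reaction energy between the minima at the two ends of the path, in electronic energy at B3LYP-D3(BJ)/def2-SVP in the gas phase. It also has a -17.1 kcal/mol reaction energy between the minima at the two ends of the path, in electronic energy at ωB97M-V/def2-TZVP//B3LYP-D3(BJ)/def2-SVP in the gas phase.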